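Notes to self, starting from the drawing. The diene `[CH2:9]=[C:4](C)[C:6](=[CH2:7])F` has a methyl group on C4 and a fluorine on C6, and its end carbons are C9 and C7. The imine `C/[N:8]=[CH:1]/c1cccnc1` has a 3-pyridyl group on C1, and the imine `C/N=C/C1CC1` has a cyclopropyl group in that spot. Nothing else differs between the two reactions. For the 3-pyridyl member the reaction as drawn is `C[C:4](=[CH2:9])[C:6](F)=[CH2:7].C/[N:8]=[CH:1]/c1cccnc1>>C[C:4]1=[C:6](F)[CH2:7][N:8](C)[C@@H:1](c2cccnc2)[CH2:9]1`. C9-C1 and C7-N8 form in the same step, C4-C6 rises to a double bond, and C4-C9, C6-C7 and C1-N8 drop to single bonds. The varied group therefore sits directly on an atom that picks up a new bond.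

From the structures one would expect the 3-pyridyl group to pull electron density out of its ring and to lower the empty orbital of the imine through conjugation. The forecaster reasoned that C1 should then be more receptive to C9. The forecaster pictured an extra attractive contact for the ring in the endo geometry. The forecaster judged that the conjugation partly lost at C1 would weigh less than that gain. The cyclopropyl group was expected to donate weakly into the imine and push its empty orbital up. The forecaster expected the 3-pyridyl imine to have the lower barrier and guessed a size for the gap.

The setting, unless another is named: electronic energy, ωB97M-V/def2-TZVP//B3LYP-D3(BJ)/def2-SVP, the gas phase, with a barrier measured from the separated molecules. The blind forecast that the 3-pyridyl member would have the lower barrier holds: the barrier in electronic energy above the separated molecules at ωB97M-V/def2-TZVP//B3LYP-D3(BJ)/def2-SVP in the gas phase for the cyclopropyl member, 30.2 kcal/mol, is higher than that for the 3-pyridyl member, 26.9 kcal/mol. Now the size of the gap. The blind forecast of 2.5 kcal/mol for the gap by which the 3-pyridyl member would lie below the other, both barriers taken in electronic energy above the separated molecules at ωB97M-V/def2-TZVP//B3LYP-D3(BJ)/def2-SVP in the gas phase, came out 0.8 kcal/mol too small, which counts as a hit. Across the pair, the calculation finds that the barrier in electronic energy above the separated molecules at ωB97M-V/def2-TZVP//B3LYP-D3(BJ)/def2-SVP in the gas phase of the 3-pyridyl member lies 3.3 kcal/mol below that of the cyclopropyl member.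

Now the two transition states, where the reacting atoms form a ring of six atoms, endo in both members. The change sits on C1, and the bond that closes there is C9-C1. C9-C1 at the transition state of the 3-pyridyl member, 2.24 Å, is longer than that bond at the transition state of the cyclopropyl member, 2.18 Å. The other forming bond is C7-N8. C7-N8 at the transition state of the cyclopropyl member, 2.04 Å, is longer than that bond at the transition state of the 3-pyridyl member, 1.98 Å. Charges are IAO charges and bond orders are Wiberg bond orders in the IAO basis, at B3LYP-D3(BJ)/def2-SVP. At the transition state of the cyclopropyl member, C7-N8 and C9-C1 are about equally far along. The transition state is central in both members. At the site of the change there sits a charge of 0.00 e on C1 at the transition state of the 3-pyridyl member, beside a charge of 0.02 e on C1 at the transition state of the cyclopropyl member. For the other reacting atoms, the two members are about the same in the charge on C9, the charge on C7 and the charge on N8, all at the transition state. At the end of the step, the reaction energy in electronic energy between the separate, relaxed molecules of the two sides at ωB97M-V/def2-TZVP//B3LYP-D3(BJ)/def2-SVP in the gas phase for the cyclopropyl member, -31.4 kcal/mol, and that for the 3-pyridyl member, -31.9 kcal/mol, are about the same.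

Does the C9-C1 distance go along with the barrier here?

In this pair the lower barrier in electronic energy above the separated molecules at ωB97M-V/def2-TZVP//B3LYP-D3(BJ)/def2-SVP in the gas phase goes with the longer C9-C1 distance at the transition state.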